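I start with the drawing: `O=[c:2]1[o:3][n:9][c:5](-[c:1]2ccc(-c3cccc(F)c3)o2)[o:8]1>>O=[C:2]=[O:3].Fc1cccc(-c2cc[c:1]([N:9]=[C:5]=[O:8])o2)c1`. The dioxazolone ring has five atoms. It holds C2, O3, N9, C5 and O8. C2 is a carbonyl carbon, and it sits between O3 and O8. N9 is bonded to O3 and to C5. C5 carries C1, and C1 is a carbon of a furan ring. That furan bears a fluorophenyl group at its far end.

The step drawn here, read from left to right, is a loss of carbon dioxide from a dioxazolone to an isocyanate (the Lossen type).

I count the bond changes. C1-N9 forms. C1-C5 breaks. N9-O3 breaks. C2-O8 breaks. So C1 has to move from C5 to N9. C2 goes off with O3 and its carbonyl oxygen.

The forecaster reasoned that the weak N9-O3 bond would be the trigger. It expected N9-O3 and C2-O8 to break on the way up. It thought the migration of C1 would answer the electron deficiency at N9 and would run mostly past the saddle point. The forecaster pictured C1 relaying through a bridged arrangement, so C1-C5 and C1-N9 should change in step. The forecaster judged that the furan would support that migration, which should ease the barrier. The transition state should sit midway, with the ring opened and the migration still to come. The path should run in two stages: ring opening, then migration with isocyanate formation.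

Now I follow the path. The setting, unless another is named: electronic energy, B3LYP-D3(BJ)/def2-SVP, the gas phase, with a barrier measured from the minimum at the reactant end of the path. Bond orders are Wiberg bond orders in the IAO basis.

Where does the transition state lie? 31% of the stretch of the path in which the bonds change lies before the transition state. I watch C1-N9, C1-C5, N9-O3 and C2-O8 at that place. The point at 31% of the stretch of the path in which the bonds change has an electronic energy at B3LYP-D3(BJ)/def2-SVP in the gas phase of 39.1 kcal/mol above the minimum at the reactant end of the path, with 2.08 Å for C1-N9 (bond order 0.22), 1.49 Å for C1-C5 (0.90), 1.95 Å for N9-O3 (0.35), 1.98 Å for C2-O8 (0.29).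

Now the height of the climb. The climb comes out as a 42.9 kcal/mol barrier above the minimum at the reactant end of the path, in electronic energy at ωB97M-V/def2-TZVP//B3LYP-D3(BJ)/def2-SVP in the gas phase. Beside it I set a 39.1 kcal/mol barrier above the minimum at the reactant end of the path, in electronic energy at B3LYP-D3(BJ)/def2-SVP in the gas phase. The blind forecast of 30.0 kcal/mol for the barrier in electronic energy above the minimum at the reactant end of the path at B3LYP-D3(BJ)/def2-SVP in the gas phase proved 9.1 kcal/mol too low.

As to the position of the saddle point, the blind forecast that the transition state would be central holds: early or late is judged here by the bond orders: on average the four forming and breaking bonds have come 43% of their way at the transition state (early under 40%, late over 60%), which makes it central; the place on the way, in per cent of the stretch, is a second measure.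

Do the bonds change together or one after the other? Along the path C2-O8 changes before C1-C5. Next pair: N9-O3 and C1-N9. Along the path C1-N9 lags behind N9-O3. For the pair C1-N9 and C1-C5, the blind forecast that the two bonds would change together along the path is left without a verdict here. Then the shape of the whole path. The forecast that the path would run in two stages does not hold: along the path the bonds change in one stage.

I move on and read C1-C5 and C1-N9 at the close of the stretch. The point at 99% of the stretch of the path in which the bonds change has an electronic energy at B3LYP-D3(BJ)/def2-SVP in the gas phase of 18.8 kcal/mol below the minimum at the reactant end of the path, with 1.41 Å for C1-N9 (bond order 0.97), 2.01 Å for C1-C5 (0.09), 2.72 Å for N9-O3 (0.00), 2.57 Å for C2-O8 (0.01).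

The path goes on beyond the point at 99% of that stretch: the energy there is still 29.1 kcal/mol above the minimum at the product end of the path. The step has a reaction energy that comes to -47.9 kcal/mol between the minima at the two ends of the path, in electronic energy at B3LYP-D3(BJ)/def2-SVP in the gas phase.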